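`C/[N+:8]([CH2-:2])=[CH:3]/c1ccc([N+](=O)[O-])cc1.FC(F)(F)[C:1]#[CH:9]>>C[N:8]1[CH2:2][CH:9]=[C:1](C(F)(F)F)[C@@H:3]1c1ccc([N+](=O)[O-])cc1`

`C/[N+:8]([CH2-:2])=[CH:3]/[C:7](C)=O.FC(F)(F)[C:1]#[CH:9]>>C[N:8]1[CH2:2][CH:9]=[C:1](C(F)(F)F)[C@@H:3]1[C:7](C)=O`

Taken from left to right as drawn, the one reaction is a 1,3-dipolar cycloaddition of an azomethine ylide to an alkyne and so is the other.

Single change between the two: the group on C3, a 4-nitrophenyl ring in the 4-nitrophenyl member, an acetyl group in the acetyl member. Left-hand side, both members: two separate molecules. One is the azomethine ylide, where N8 carries a methyl group, a positive charge, a double bond to C3 and a single bond to C2, the methylene end with the negative charge. The other is the alkyne, with the triple bond C1-C9, the trifluoromethyl group on C1 and a hydrogen on C9. Right-hand side, both members: one molecule, with neither charge left on N8 or C2, built around a five-membered ring of N8, C2, C9, C1 and C3. Two bonds form, C3-C1 and C2-C9, and these close the ring. C1-C9 is a double bond on the right, a triple bond on the left. The double bond between N8 and C3 is gone, and a single bond links those atoms in the ring. C3 is one of the atoms whose bonds change, and the varied group stands directly on it on both sides. In the acetyl member the link runs through the carbonyl carbon C7. In the 4-nitrophenyl member a ring carbon takes that place, with the nitro group at the para position of the ring.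

Gas phase and electronic energy are common to the four reaction energies; for both members the reaction energy is taken between the separate, relaxed molecules of the two sides, right-hand side less left-hand side; lower means further towards the negative; at 1.0 kcal/mol or less apart, two reaction energies are too close to call; structures are not part of the comparison: reactants and products are those optimised at B3LYP-D3(BJ)/def2-SVP for both levels.

For the reaction energy at B3LYP-D3(BJ)/def2-SVP the calculation returns -86.4 kcal/mol for the 4-nitrophenyl member and -76.3 kcal/mol for the acetyl member: a difference of 10.1 kcal/mol, and the 4-nitrophenyl member lies lower.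

At ωB97M-V/def2-TZVP, -91.1 kcal/mol is computed as the reaction energy of the 4-nitrophenyl member, -78.0 kcal/mol as that of the acetyl member, so that the 4-nitrophenyl member lies 13.1 kcal/mol lower.

The acetyl member's reaction energy less the 4-nitrophenyl member's equals the energy of an exchange on paper, in which the acetyl member's reaction runs forwards and the 4-nitrophenyl member's backwards.

The 4-nitrophenyl member's reaction energy shifts by -4.7 kcal/mol between B3LYP-D3(BJ)/def2-SVP and ωB97M-V/def2-TZVP; the acetyl member's shifts by -1.7 kcal/mol; that takes the difference from +10.1 kcal/mol to +13.1 kcal/mol: a change of 3.0 kcal/mol.

For 545 pairs from 374 reactions of the class, a reaction energy shifts by 3.6 kcal/mol in the median, a difference by 0.8 kcal/mol (sizes only); eight in ten differences change by 1.9 kcal/mol at most; a lower member is named at B3LYP-D3(BJ)/def2-SVP in 468 pairs; at ωB97M-V/def2-TZVP that member stays lower in 447, gives way in none, and the call is too close in 21; this pair was itself counted.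

In the case of one more pair from this class, the difference at B3LYP-D3(BJ)/def2-SVP is kept as the estimate at ωB97M-V/def2-TZVP, with 1.9 kcal/mol either way covering eight cases out of ten; the ranking is kept in 447 of 468 ranked pairs; the 0.8 kcal/mol of a difference compares with 3.6 kcal/mol for a reaction energy on its own: at least double; the counts compare one setting with the other and give no verdict on either level.

For this pair the rule is off by 3.0 kcal/mol, a miss outside the 1.9 kcal/mol that covers eight pairs in ten; and the 4-nitrophenyl member keeps the lower reaction energy from B3LYP-D3(BJ)/def2-SVP to ωB97M-V/def2-TZVP.

How often such an estimate holds was counted on some computed cases of the class; for further cases it may hold less often.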